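`C[C:1]1=[CH:10][CH2:4][S:6](=O)(=O)[CH2:5][CH:7]=[C:3]1CC#N`

Which groups sit at the reacting atoms? S6 carries two oxygen atoms and is bonded to the methylene carbons C4 and C5, and each of these methylene carbons has a ring carbon with one hydrogen as its other neighbour: `C[C:1]1=[CH:10][CH2:4][S:6](=O)(=O)[CH2:5][CH:7]=[C:3]1CC#N>>C/[C:1]([CH:10]=[CH2:4])=[C:3](\CC#N)[CH:7]=[CH2:5].O=[S:6]=O`.

As drawn, from left to right, this step is a cheletropic loss of sulfur dioxide from a 2,7-dihydrothiepine 1,1-dioxide to a hexa-1,3,5-triene whose middle double bond is cis along the chain. In the triene that forms, the chain runs cis through the middle double bond, so the two other groups on that bond, one of them a methyl group, stand cis to each other; whether the bond is labelled E or Z depends only on the priority ranks of its groups.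

What is the molecule on the left? It is a seven-membered ring of six carbons and one sulfur. C10 is bonded to C4 and stands in a double bond to C1; C7 is bonded to C5 and stands in a double bond to C3. C1 and C3 are neighbours in the ring. C1 bears a methyl group, and C3 bears a cyanomethyl group, a methylene carbon that carries the cyano group.

What stands on the right? There are two molecules. One is sulfur dioxide, made up of S6 and its two oxygen atoms. The other is an open chain of six carbons, in the sequence C4, C10, C1, C3, C7, C5.

Which bonds are gone, and which are new? C4-S6 breaks and C5-S6 breaks, and no new bond joins two atoms that were apart on the left. C4-C10 rises to a double bond, C7-C5 rises to a double bond and C1-C3 rises to a double bond. C10-C1 drops to a single bond, and C3-C7 drops to a single bond.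

All energies are electronic energies in the gas phase; one set of geometries, optimised at B3LYP-D3(BJ)/def2-SVP, serves both levels; a reaction energy is the difference between the separate, relaxed molecules of the two sides. The reaction energy of this step is 6.8 kcal/mol at B3LYP/def2-SVP, 15.6 kcal/mol at B3LYP-D3(BJ)/def2-SVP: a shift of +8.8 kcal/mol. Within the class, over 137 counted steps, the shift has its median at +8.9 kcal/mol; +8.4 kcal/mol to +9.9 kcal/mol holds eight of ten; among those counted, this step lies inside that span. Given a further step of the class, add 8.9 kcal/mol to the value at B3LYP/def2-SVP, and the result estimates its reaction energy at B3LYP-D3(BJ)/def2-SVP, usually to within 1.0 kcal/mol, as far as that span reaches from the median; the margin is on the shift between the two levels alone, not on how accurate either level is. This step by the rule: 6.8 kcal/mol plus 8.9 kcal/mol comes to 15.7 kcal/mol, against 15.6 kcal/mol at B3LYP-D3(BJ)/def2-SVP; the difference, 0.1 kcal/mol, is inside the margin.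

How often such an estimate holds was counted on some computed cases of the class; for further cases it may hold less often.

On the same geometries the more reliable ωB97M-V/def2-TZVP gives this step a reaction energy of +24.1 kcal/mol.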